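I begin with what the forecaster could see: the structures, the bonds that change, the level and the medium. It could see no number from the calculation. I put the same drawing in front of me: `[cH:6]1[cH:3][cH:8][n:4][n:5][cH:9]1.CO/[CH:10]=[CH:11]/C=O>>CO[C@@H:10]1[C@@H:8]2[CH:3]=[CH:6][C@@H:9]([N:5]=[N:4]2)[C@H:11]1C=O`.

As drawn, from left to right, this step is a Diels-Alder reaction of an azine with an alkene or allene.

Partner A is `[cH:6]1[cH:3][cH:8][n:4][n:5][cH:9]1`, which bears C3, N4, N5, C6, C8 and C9, and partner B is `CO/[CH:10]=[CH:11]/C=O`, which bears C10 and C11.

I read the drawing atom by atom. Partner A is a six-membered ring with two adjacent nitrogens. In that ring C8 is bonded to N4, and C9 is bonded to N5. Partner B carries a methoxy group on C10 and a formyl group on C11. Two bonds form: C8-C10 and C9-C11. C10-C11 drops to a single bond. In the product N4 and N5 share a double bond, and so do C3 and C6. Those two pairs now sit in a bridged framework. That much is settled by the drawing alone.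

Now I follow the forecaster's thinking. The forecaster reasoned that the two nitrogens would make the ring electron-poor. It reasoned that partner A would supply the low empty orbital and that partner B would supply the filled one. The methoxy group on C10 should push density onto C11. The formyl group should leave C10 as the electrophilic end. C11 was thought to lead the attack on its ring carbon, so C9-C11 should be the shorter of the two bonds at the transition state. The forecaster thought that disrupting the ring would dominate the cost of the step. It reasoned that the new bonds would repay only part of that cost. The ring should have to be largely broken up as the new bonds were established, so the transition state should be central. It guessed one length for each new bond and one figure for the barrier.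

I open the calculation with the geometry. The saddle point on this path has a single imaginary frequency of 578i cm-1. I take the bond at C10. The optimised structure has a C8-C10 distance of 2.08 Å at the transition state. The forecast of 2.50 Å for C8-C10 came out 0.42 Å too long.

Now the bond at C11. The same structure has a C9-C11 distance of 2.02 Å. The forecast of 2.12 Å for C9-C11 came out 0.10 Å too long, which counts as a hit. For scale, the path ends with a C8-C10 distance of 1.57 Å at the product end of the path and a C9-C11 distance of 1.57 Å.

How far have these bonds come? I need a measure for that. By bond order is meant the Wiberg bond order in the IAO basis, by charge the IAO charge, at B3LYP-D3(BJ)/def2-SVP. The two new bonds show a bond order of 0.44 for C8-C10 at the transition state and a bond order of 0.49 for C9-C11. C8-C10 has covered 48% of the way to its product bond order, and C9-C11 has covered 52% of the way to its product bond order. On average the two forming bonds stand at 50% of their change in bond order. The blind forecast that the transition state would be central holds: the transition state is central.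

I check the old bonds next. Inside partner A the saddle point has a bond order of 1.70 for N4-N5 at the transition state and a bond order of 1.64 for C6-C3. On partner B it has a bond order of 1.26 for C10-C11. Along the path the bonds change in one stage.

That leaves the height of the climb. Unless something else is named, an energy here is an electronic energy with zero-point energy at ωB97M-V/def2-TZVP on geometries from B3LYP-D3(BJ)/def2-SVP in the gas phase and a barrier is counted from the complex of the two partners. I start with what each partner pays. The electronic distortion energy of partner B at B3LYP-D3(BJ)/def2-SVP in the gas phase, 19.5 kcal/mol, is smaller than that of partner A, 33.1 kcal/mol.

For the step as a whole, the calculation gives an 8.8 kcal/mol reaction energy in electronic energy with zero-point energy between the minima at the two ends of the path at ωB97M-V/def2-TZVP//B3LYP-D3(BJ)/def2-SVP in the gas phase.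

One last look at the climb, level by level. On the geometries optimised at B3LYP-D3(BJ)/def2-SVP, the saddle point's and those of the minima on both sides, the barrier in electronic energy with zero-point energy above the complex of the two partners in the gas phase comes to 38.1 kcal/mol at B3LYP-D3(BJ)/def2-SVP, 36.2 kcal/mol at M06-2X/6-31G(d), 38.8 kcal/mol at ωB97X-D/def2-SVP, 41.5 kcal/mol at ωB97X-D/def2-TZVP and 38.8 kcal/mol at ωB97M-V/def2-TZVP. The blind forecast of 27.0 kcal/mol for the barrier in electronic energy with zero-point energy above the complex of the two partners at ωB97M-V/def2-TZVP//B3LYP-D3(BJ)/def2-SVP in the gas phase came out 11.8 kcal/mol too low.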